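Two silicon groups stand at the same place on two four-membered rings: the trimethylsiloxy member `C[Si](C)(C)O[C@@H:9]1[CH:2]=[CH:4][C:3]1=O` and the (trimethylsilyl)methyl member `C[Si](C)(C)C[C@@H:9]1[CH:2]=[CH:4][C:3]1=O`. Each ring holds C9, C2, C4 and C3, with a carbonyl oxygen on C3 and a double bond between C2 and C4. C9 carries the one group that varies: an oxygen bearing silicon in the trimethylsiloxy member, a methylene bearing silicon in the (trimethylsilyl)methyl member.

What happens to such a ring? Drawn for the trimethylsiloxy member, the step is `C[Si](C)(C)O[C@@H:9]1[CH:2]=[CH:4][C:3]1=O>>C[Si](C)(C)O/[CH:9]=[CH:2]\[CH:4]=[C:3]=O`. C3-C9 breaks and the ring opens. C2-C9 rises to a double bond, C3-C4 rises to a double bond, and C4-C2 drops to a single bond. The varied group sits directly on an atom that loses a bond. In the drawn product, this group stands on the same side of the C2-C9 double bond as C4.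

How should each group behave on this path? The forecaster reasoned that the group on C9 must rotate inward during the opening. It expected an oxygen lone pair turned inward to push against the electrons of the breaking C3-C9 bond, which would elevate the barrier of the trimethylsiloxy member. The forecaster thought the (trimethylsilyl)methyl group would act much like an alkyl group. Inward rotation should cost that group little. The forecaster concluded that the (trimethylsilyl)methyl member would have the lower barrier, by a margin that would reflect the penalty on the oxygen group.

Barriers are counted from the reactant at its lowest located minimum; unless something else is named they are given in electronic energy, in the gas phase, at ωB97M-V/def2-TZVP//B3LYP-D3(BJ)/def2-SVP. On the order of the two members, the blind forecast that the (trimethylsilyl)methyl member would have the lower barrier holds: the barrier in electronic energy above the reactant at its lowest located minimum at ωB97M-V/def2-TZVP//B3LYP-D3(BJ)/def2-SVP in the gas phase for the (trimethylsilyl)methyl member, 32.9 kcal/mol, is lower than that for the trimethylsiloxy member, 37.8 kcal/mol. The gap itself: the blind forecast of 5.0 kcal/mol for the gap by which the (trimethylsilyl)methyl member would lie below the other, both barriers taken in electronic energy above the reactant at its lowest located minimum at ωB97M-V/def2-TZVP//B3LYP-D3(BJ)/def2-SVP in the gas phase, came out 0.1 kcal/mol too large, which counts as a hit.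

In the calculation, the barrier in electronic energy above the reactant at its lowest located minimum at ωB97M-V/def2-TZVP//B3LYP-D3(BJ)/def2-SVP in the gas phase of the (trimethylsilyl)methyl member lies 4.9 kcal/mol below that of the trimethylsiloxy member.

What does each saddle point look like? The group stands on C9, and the bond to ask about is C3-C9, the one bond that breaks. Bond orders are Wiberg bond orders in the IAO basis, at B3LYP-D3(BJ)/def2-SVP. The two members are about the same in the C3-C9 distance and the share of its change in bond order that C3-C9 has made, all at the transition state.

Where along the path does each saddle point lie? The transition state is central in both members.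

Where does the step end? Both rings have opened, to `C[Si](C)(C)O/C=C\C=C=O` and `C[Si](C)(C)C/C=C\C=C=O`, and the reaction energy in electronic energy between the separate, relaxed molecules of the two sides at ωB97M-V/def2-TZVP//B3LYP-D3(BJ)/def2-SVP in the gas phase for the trimethylsiloxy member, -7.2 kcal/mol, is lower than that for the (trimethylsilyl)methyl member, -4.2 kcal/mol.

One more pair of barriers remains. The barrier in electronic energy above the reactant at its lowest located minimum at B3LYP-D3(BJ)/def2-SVP in the gas phase for the trimethylsiloxy member, 34.1 kcal/mol, is higher than that for the (trimethylsilyl)methyl member, 30.5 kcal/mol.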